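`FC(F)(F)[C:4]([CH:5]=[C:9]=[O:7])=[O:2].C[C:10](CF)=[O:6]`

Student: If the methyl group on C4 is swapped for a trifluoromethyl group, what happens to the barrier of this ring closure?

Tutor: Begin with what the drawings show. The trifluoromethyl member is `FC(F)(F)[C:4]([CH:5]=[C:9]=[O:7])=[O:2].C[C:10](CF)=[O:6]>>C[C@@:10]1(CF)[O:2][C:4](C(F)(F)F)=[CH:5][C:9](=[O:7])[O:6]1`. The methyl member starts from `C[C:4](=[O:2])[CH:5]=[C:9]=[O:7]` and meets the same ketone, `C[C:10](CF)=[O:6]`. In both members C4 carries the varied group, and it is also bonded to O2 and to C5. C5 is joined to C9, the central carbon of the ketene, and C9 holds O7. On the ketone, C10 holds O6, a methyl group and a fluoromethyl group. The two reactions differ in the group on C4 and in nothing else.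

Two bonds form: O2-C10 and C9-O6. Meanwhile C4-C5 rises to a double bond, and O2-C4, C5-C9 and O6-C10 each drop to a single bond. The varied group therefore sits on an atom that forms no new bond. That atom, C4, is next to O2 and two bonds from C9.

What should one expect from the structures alone? The forecaster reasoned that the decisive event would be the attack of O6 on C9. It reasoned that a methyl group on C4 would make C9 a little less electrophilic. The forecaster thought that a trifluoromethyl group should pull electron density through the conjugated system and should make C9 markedly more electrophilic. The forecaster concluded that the trifluoromethyl member would have the lower barrier, and it guessed a definite size for the gap.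

The level is ωB97M-V/def2-TZVP//B3LYP-D3(BJ)/def2-SVP in the gas phase and the energies are given in electronic energy, unless something else is named; a barrier is counted from the separated molecules. The blind forecast that the trifluoromethyl member would have the lower barrier holds: the barrier in electronic energy above the separated molecules at ωB97M-V/def2-TZVP//B3LYP-D3(BJ)/def2-SVP in the gas phase for the methyl member, 3.4 kcal/mol, is higher than that for the trifluoromethyl member, 2.0 kcal/mol. As for the size of the difference, the blind forecast of 3.0 kcal/mol for the gap by which the trifluoromethyl member would lie below the other, both barriers taken in electronic energy above the separated molecules at ωB97M-V/def2-TZVP//B3LYP-D3(BJ)/def2-SVP in the gas phase, came out 1.6 kcal/mol too large, which counts as a hit. Read from one member to the other, the barrier in electronic energy above the separated molecules at ωB97M-V/def2-TZVP//B3LYP-D3(BJ)/def2-SVP in the gas phase of the methyl member lies 1.4 kcal/mol above that of the trifluoromethyl member.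

Now look at each transition state, one bond at a time. Charges are IAO charges and bond orders are Wiberg bond orders in the IAO basis, at B3LYP-D3(BJ)/def2-SVP. O2-C10 ends on O2, the neighbour of C4, and this is the bond to ask about now. The two members are about the same in the share of its change in bond order that O2-C10 has made, the charge on O2, the charge on C9 and the charge on C10, all at the transition state.

Then comes C9-O6, the other new bond. The share of its change in bond order that C9-O6 has made at the transition state of the methyl member, 27%, is smaller than that at the transition state of the trifluoromethyl member, 33%. At O6, the ketone's oxygen, the charge on O6 at the transition state of the trifluoromethyl member, -0.37 e, is more positive than that at the transition state of the methyl member, -0.41 e.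

For the place of the saddle point along the path, the transition state is early in both members. At the end of the step, with the ring closed, the reaction energy in electronic energy between the separate, relaxed molecules of the two sides at ωB97M-V/def2-TZVP//B3LYP-D3(BJ)/def2-SVP in the gas phase for the trifluoromethyl member, -28.2 kcal/mol, is higher than that for the methyl member, -29.8 kcal/mol.

One more comparison remains, taken at the level of the geometries: the barrier in electronic energy above the separated molecules at B3LYP-D3(BJ)/def2-SVP in the gas phase for the methyl member, -2.7 kcal/mol, is higher than that for the trifluoromethyl member, -4.3 kcal/mol.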